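The tert-butyl member: `[CH2:1]=[O+:8][O-:5].CC(C)(C)[CH:2]=[CH2:6]>>CC(C)(C)[CH:2]1[CH2:1][O:8][O:5][CH2:6]1`. The 4-acetylphenyl member: `[CH2:1]=[O+:8][O-:5].CC(=O)c1ccc([CH:2]=[CH2:6])cc1>>CC(=O)c1ccc([CH:2]2[CH2:1][O:8][O:5][CH2:6]2)cc1`.

Taken from left to right as drawn, the one reaction is a 1,3-dipolar cycloaddition of a carbonyl oxide to an alkene and so is the other.

Single change: the group on C2, tert-butyl in the tert-butyl member, 4-acetylphenyl in the 4-acetylphenyl member. Left-hand side of each reaction: two separate molecules. One is the carbonyl oxide: C1 double-bonded to O8, which carries the positive charge, and O8 singly bonded to O5, which carries the negative one. The other is the alkene, C2 double-bonded to C6, with C6 a methylene end. Right-hand side of each: one neutral molecule, a five-membered ring with two adjacent oxygens. Ring sequence: C2, C1, O8, O5, C6, closing on C2. New on the right, for both reactions: C1-C2 forms and O5-C6 forms. Gone from the left: both double bonds, as C1-O8 drops to a single bond and C2-C6 drops to a single bond, and the formal charges on O8 and O5. The changed group sits directly on C2, an atom whose bonds change, on each side: on an alkene carbon at left, on a ring carbon at right. In the 4-acetylphenyl member a benzene ring carbon is what bonds to C2; the acetyl group stands para to that carbon, further off.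

For both members the reaction energy is taken between the separate, relaxed molecules of the two sides, right-hand side less left-hand side; structures are not part of the comparison: reactants and products are the gas-phase ones in both media; the level B3LYP-D3(BJ)/def2-SVP and electronic energy are common to the four reaction energies; reaction energies are ranked with their signs, the more negative being the lower, and not ranked at 1.0 kcal/mol or less apart.

Taken in the gas phase, the reaction energy is -66.7 kcal/mol in the tert-butyl member's case and -64.5 kcal/mol in the 4-acetylphenyl member's, so that the tert-butyl member lies 2.2 kcal/mol lower.

In a conductor-like polarizable continuum model of acetonitrile the tert-butyl member shows a reaction energy of -63.0 kcal/mol, the 4-acetylphenyl member one of -59.9 kcal/mol; the tert-butyl member's reaction energy is the lower of the two, by 3.1 kcal/mol.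

The difference, the 4-acetylphenyl member's reaction energy less the tert-butyl member's, is itself a reaction energy: that of a formal exchange, the 4-acetylphenyl member's reaction run forwards and the tert-butyl member's run backwards.

On going from the gas phase to the conductor-like model of acetonitrile the reaction energy of the tert-butyl member shifts by +3.7 kcal/mol, the one of the 4-acetylphenyl member by +4.6 kcal/mol; the difference was +2.2 kcal/mol and becomes +3.1 kcal/mol: a change of 0.9 kcal/mol.

For this class the count runs over 196 pairs, which draw on 175 reactions: by size, reaction energies shift by 4.6 kcal/mol in the median and differences change by 0.6 kcal/mol; eight in ten differences change by no more than 1.1 kcal/mol; 136 pairs can be ranked in the gas phase, and in the conductor-like model of acetonitrile the ranking is unchanged in 127, reversed in none and lost, as too close, in 9; that count includes this pair.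

Given a further pair from this class, take the difference as it stands in the gas phase and use that value in the conductor-like model of acetonitrile: eight pairs out of ten stay within 1.1 kcal/mol; of the 136 ranked pairs the ranking survives in 127; the 0.6 kcal/mol of a difference compares with 4.6 kcal/mol for a reaction energy on its own: at least double; what is measured is the change of medium, not the error of the continuum model.

The rule, applied to this pair, misses by 0.9 kcal/mol, within the 1.1 kcal/mol allowed; the tert-butyl member stays the lower member, in the gas phase and in the conductor-like model of acetonitrile.

How often such an estimate holds was counted on some computed cases of the class; for further cases it may hold less often.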